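Which bonds have to be made and broken in `[H]/[N:9]=[CH:6]/C(=C)[C:7](C)([OH:5])[CH:3]=C>>C=C([CH:6]([NH2:9])[CH:3]=C)[C:7](C)=[O:5]`, and how far does the barrier of this step depend on the kind of calculation?

Two bonds have to be made, C6-C3 and N9-H5, and two have to be broken, C7-C3 and O5-H5, while C7-O5 and C6-N9 change their order. Steps of two public data sets, computed anew, with the same pattern of forming, breaking and order-changing bonds between the same elements make up its class.

Start with the reactant, `[H]/[N:9]=[CH:6]/C(=C)[C:7](C)([OH:5])[CH:3]=C`. Its backbone runs through an unlabelled carbon that carries a methylene end by a double bond and has C6 and C7 as its neighbours. C6 is the carbon of an imine: it bears one hydrogen and is doubly bonded to N9, and N9 bears one hydrogen of its own. C7 is the carbon of a tertiary alcohol: it bears a methyl group, the hydroxyl oxygen O5 with its hydrogen H5, and C3. C3 is the inner carbon of a vinyl group, with one hydrogen and a methylene end of its own.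

Now follow the atoms. C7-C3 breaks and C6-C3 forms, so the vinyl group passes from C7 to C6. O5-H5 breaks and N9-H5 forms, so H5 passes from oxygen to nitrogen. C7-O5 rises to a double bond, and C6-N9 drops to a single bond. At the saddle point the reacting atoms C3, C6, N9, H5, O5 and C7 form a ring of six atoms.

The product is `C=[CH:3][CH:6]([NH2:9])C(=C)[C:7](C)=[O:5]`: C7 is now a ketone carbon, and C6 now bears the vinyl group and an amino group with two hydrogens on N9.

Gas phase, electronic energies, barriers from the minimum at the reactant end of the path; the geometries come from B3LYP-D3(BJ)/def2-SVP. -0.5 kcal/mol: by so much this step's barrier moves from M06-2X/def2-TZVP, 63.8 kcal/mol, to ωB97M-V/def2-TZVP, 63.3 kcal/mol. Eight of ten of the 31 steps of its class computed alike show a move between -1.3 kcal/mol and +0.8 kcal/mol, with a median of -0.4 kcal/mol: this step lies inside that span. The class's median move, -0.4 kcal/mol, is small: what counts on a next step of this class computed alike is the allowance: the barrier at M06-2X/def2-TZVP with the median added came within 1.2 kcal/mol of the barrier at ωB97M-V/def2-TZVP in eight of ten or more of these steps. On this step itself 63.8 kcal/mol with the median added gives 63.4 kcal/mol, 0.1 kcal/mol from the 63.3 kcal/mol at ωB97M-V/def2-TZVP: within that allowance; with nothing added the two barriers lie 0.5 kcal/mol apart; this step is itself among the 31 steps counted.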